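The step as drawn is `[H]/N=[C:6](\C#N)[C:2](=[O:1])[N:7](C)O>>[O+:1]#[C-:2].[H]/N=[C:6](\C#N)[N:7](C)O`. A class here gathers steps in which the same bonds change; in this step a carbon-nitrogen bond forms, a carbon-carbon bond breaks, a carbon-nitrogen bond breaks and a carbon-oxygen double bond becomes a triple bond; its fellow members are steps that start from one molecule, from a public data set, recomputed here. Of a structure only the changing bonds, and which of them have an atom in common, decide on membership; 10 non-hydrogen atoms is the largest member's size.

The reactant is an acyclic molecule with two reacting carbons side by side. C6 is an imine carbon: it carries a double bond to a nitrogen that bears one hydrogen, and its further substituent beyond C2 is a cyano group. Its neighbour C2 is a carbonyl carbon, double-bonded to O1 and single-bonded to both C6 and N7, and it is the carbon of an amide group. N7 is the amide nitrogen, and besides C2 it carries a methyl group and a hydroxy group. C2 stands between C6 and N7 in the chain, and this carbon leaves the molecule with O1 attached. C2-C6 and N7-C2 break, N7-C6 forms, and C2-O1 becomes a triple bond. At the saddle point C2, C6 and N7 form a three-membered ring, with O1 outside it. The one reactant molecule gives two product molecules. One is carbon monoxide, drawn with a formal positive charge on O1 and a formal negative charge on C2. In the other, the new N7-C6 bond joins the imine carbon directly to the nitrogen with its methyl and hydroxy groups.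

In this class one molecule passes through the saddle point; level, geometries and harmonic frequencies: B3LYP-D3(BJ)/def2-SVP; an ideal gas, 298.15 K, 1 atm; barriers count from the minimum at the reactant end of the path. The Gibbs free energy of activation is the electronic barrier plus the changes in zero-point energy and thermal enthalpy, plus the entropy term, which is minus the temperature times the change in entropy. The electronic barrier of this step, 73.5 kcal/mol, becomes 71.1 kcal/mol in free energy: the correction amounts to -2.4 kcal/mol. The class is counted over 61 steps: their median correction is -2.4 kcal/mol, and four in five of them fall between -3.4 kcal/mol and -1.4 kcal/mol; the step told here lies inside that range. The rule to carry over: electronic barrier less 2.4 kcal/mol gives the barrier in free energy, within 1.0 kcal/mol for at least four in five counted steps. Here: 71.1 kcal/mol with the median correction, 71.1 kcal/mol by the calculation: 0.0 kcal/mol apart, inside the margin.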